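In `CC(C)(C)[S@:2](=O)[O:5][CH2:8][C:6](C=O)=[CH2:3]>>CC(C)(C)[S:2](=O)([CH2:3][C:6](C=O)=[CH2:8])=[O:5]`, C3-S2 forms and C8-O5 breaks. The step drawn here, read from left to right, is a [2,3] rearrangement of an allyl sulfinate to an allyl sulfone. S2 carries a tert-butyl group, a doubly bonded oxygen and O5. O5 links S2 to the methylene carbon C8, and C8 is attached to C6, which bears a formyl group and the terminal methylene carbon C3. In the product, S2 is bonded to C3, and O5 stands on sulfur as a second doubly bonded oxygen. The drawn structures demand further changes in the same step: C3-C6 drops to a single bond, C6-C8 rises to a double bond and O5-S2 rises to a double bond. The atoms S2, O5, C8, C6 and C3 make up the chain along which all of this runs. Does one saddle point connect the two ends? How long are the forming and breaking bonds there, how far has each come, and what happens to the charge on sulfur and on O5?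

In the calculation, along the path the bonds change in one stage. The reacting atoms form a ring of five atoms at the transition state, which has a single imaginary frequency of 360i cm-1. Of the stretching of the two forming and breaking bonds in the imaginary mode, C8-O5 makes up 86%. The reactant has C8-O5 measuring 1.43 Å at the reactant end of the path, and the product has C3-S2 measuring 1.83 Å at the product end of the path. The optimised saddle point has lengths of 2.42 Å for C3-S2 and 1.94 Å for C8-O5 at the transition state. Bond orders are Wiberg bond orders in the IAO basis and charges are IAO charges, at B3LYP-D3(BJ)/def2-SVP. C3-S2 has covered 41% of the way to its product bond order at the transition state, and C8-O5 has covered 54% of the way to its product bond order. Along the carbon chain, the same structure has a bond order of 1.39 for C3-C6 and a bond order of 1.34 for C6-C8. The two forming and breaking bonds have made 47% of their change in bond order on average, and the saddle point is central.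

Sulfur starts with 1.18 e on S2 at the reactant end of the path and reaches 1.43 e on S2 at the transition state. For the oxygen, the corresponding charges are -0.57 e on O5 at the reactant end of the path and -0.73 e on O5 at the transition state.

How high is the barrier, and where does the step end? The setting, unless another is named: electronic energy, M06-2X/def2-TZVP//B3LYP-D3(BJ)/def2-SVP, the gas phase, with a barrier measured from the minimum at the reactant end of the path. The calculation gives a barrier of 32.0 kcal/mol at M06-2X/def2-TZVP//B3LYP-D3(BJ)/def2-SVP in the gas phase, in electronic energy, above the minimum at the reactant end of the path. The step ends with a reaction energy of -12.6 kcal/mol at M06-2X/def2-TZVP//B3LYP-D3(BJ)/def2-SVP in the gas phase, in electronic energy, between the minima at the two ends of the path.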